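The groups at the reacting atoms can be read from the drawing of the step, `O=[C:1]([N:8]=[N+:6]=[N-:9])[C:5]1(c2ccc(Cl)cc2)CC1>>[N:9]#[N:6].O=[C:1]=[N:8][C:5]1(c2ccc(Cl)cc2)CC1`. C1 is a carbonyl carbon: it carries the oxygen, N8 of the azide group and C5. C5 is a member of a cyclopropane ring, and beyond C1 its neighbours are the two ring methylene carbons and a para-chlorophenyl group. The step drawn here, read from left to right, is a Curtius rearrangement. On the left stands one molecule, the acyl azide `[N-:9]=[N+:6]=[N:8][C:1](=O)[C:5]1(c2ccc(Cl)cc2)CC1`, in which N8 is bonded to C1 and to N6. N6 bears the formal positive charge, and N9, at the end of the chain, bears the formal negative charge. On the right stand two molecules, each with no formal charge. One is dinitrogen, `[N:9]#[N:6]`, made up of N6 and N9 alone, with N6-N9 drawn as a triple bond where the azide group has it double. The other is the isocyanate `O=[C:1]=[N:8][C:5]1(c2ccc(Cl)cc2)CC1`, a cumulated chain of oxygen, C1 and N8 with C5 on the nitrogen end. The new bond is C5-N8. C5-C1 is lost: C5 passes from C1 to N8. N8-N6 breaks, and this parts dinitrogen from the remaining atoms. C1-N8 rises to a double bond, and C1 is left with two partners, the oxygen and N8, each joined to it by a double bond. N8 has two partners on each side: C1 and N6 on the left, C1 and C5 on the right. All energies are electronic energies in the gas phase; a reaction energy is the difference between the separate, relaxed molecules of the two sides; one set of geometries, optimised at B3LYP-D3(BJ)/def2-SVP, serves both levels. For this step the calculation gives a reaction energy of -44.3 kcal/mol at B3LYP/def2-SVP and of -40.8 kcal/mol at B3LYP-D3(BJ)/def2-SVP: a shift of +3.5 kcal/mol. Over 224 counted steps of this class, the median shift is +3.2 kcal/mol and eight of ten fall between +2.4 kcal/mol and +3.8 kcal/mol; among those counted, this step lies inside that span. As to a further step of the class, add 3.2 kcal/mol to the value at B3LYP/def2-SVP, and the result estimates its reaction energy at B3LYP-D3(BJ)/def2-SVP, usually to within 0.8 kcal/mol (how far the span above reaches from its median); it is the shift's spread that the margin measures: how near either level comes to the true value is another matter. Worked on this step, -44.3 kcal/mol plus 3.2 kcal/mol makes -41.1 kcal/mol; at B3LYP-D3(BJ)/def2-SVP the calculation gives -40.8 kcal/mol, a gap of 0.3 kcal/mol, inside the margin.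

How often such an estimate holds was counted on some computed cases of the class; for further cases it may hold less often.

B3LYP-D3(BJ)/def2-SVP puts this step's reaction energy too high: on the same geometries ωB97M-V/def2-TZVP gives -50.0 kcal/mol.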